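At the reactant end of the path two separate molecules lie side by side and no bond has yet changed. The first is `COC(=O)[N-:1][N+:6](C)=[CH2:8]`. In it N1 carries the formal negative charge and the methyl carbamate carbonyl, N6 carries the formal positive charge and a methyl group, and C8 is a terminal methylene drawn with a double bond to N6. The second is `O=C[CH:2]=[CH2:4]`, in which C2 bears the aldehyde group and C4 is the unsubstituted methylene end of the alkene. The product is `COC(=O)[N:1]1[N:6](C)[CH2:8][C@@H:2](C=O)[CH2:4]1`, a saturated ring of five atoms that holds both nitrogens next to each other.

Comparing the drawings fixes what has to happen. C8-C2 forms and N1-C4 forms, and with these the ring closes. C8-N6 drops to a single bond, and C2-C4 drops to a single bond as well. The formal charges on N1 and N6 are gone in the product. The arrangement treated in this case is the endo one, with the aldehyde partner s-cis.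

The drawings leave several matters open. Is there a resting point between the two bond formations? Where on the path does the energy reach its top, and how high is that top? Do the carbon-carbon and the nitrogen-carbon contacts close at the same pace, or one after the other?

Two conventions are needed for what comes next: bond orders are Wiberg bond orders in the IAO basis, and unless something else is named, an energy here is an electronic energy at B3LYP-D3(BJ)/def2-SVP in the gas phase, and a barrier is counted from the complex of the two partners.

On the matter of a resting point, the path runs in one stage. The thing to look at near the reactant end is the pair of distances between the ends of the two molecules, since these are the contacts that become the ring bonds. In the calculation, at 24% of the stretch of the path in which the bonds change the electronic energy at B3LYP-D3(BJ)/def2-SVP in the gas phase is 1.6 kcal/mol above the complex of the two partners, with C8-C2 at 2.62 Å (bond order 0.15), N1-C4 at 2.12 Å (0.32).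

The next item is the position of the top, and the computed profile shows that the transition state comes at 31% of the stretch of the path in which the bonds change. In terms of bond change, judged by how far the bond changes have come, the transition state is early. The height of the climb comes out as a barrier of 1.8 kcal/mol in electronic energy above the complex of the two partners at B3LYP-D3(BJ)/def2-SVP in the gas phase. A single-point treatment on the same geometries yields a barrier of 3.5 kcal/mol in electronic energy above the complex of the two partners at ωB97M-V/def2-TZVP//B3LYP-D3(BJ)/def2-SVP in the gas phase.

The question of pace calls for a marker for each new bond taken over the whole stretch. For the nitrogen-carbon contact, N1-C4 is half changed at 42% of the stretch of the path in which the bonds change. For the carbon-carbon contact, C8-C2 is half changed at 64% of that stretch. As for the sequence, along the path C8-C2 lags behind N1-C4.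

What remains is the product end, where the interest lies in how the two ring bonds stand once the five-membered ring is all but closed, and in where the energy has arrived relative to the starting complex. Close to that end of the path, at 96% of the stretch of the path in which the bonds change the electronic energy at B3LYP-D3(BJ)/def2-SVP in the gas phase is 29.8 kcal/mol below the complex of the two partners, with C8-C2 at 1.73 Å (bond order 0.85), N1-C4 at 1.50 Å (0.94).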